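What can be read off the drawing before any energy is trusted? In `C[C:1](O)(/[N:2]=[CH:3]\N)[OH:8]` the carbon C1 carries a methyl group, two hydroxyl groups and the nitrogen N2. N2 is doubly bonded to C3, and C3 bears one hydrogen and an amino group. In `C/[C:1](O)=[N:2]\[CH:3](N)[OH:8]` the hydroxyl oxygen O8 stands on C3, beside that amino group, and C1 keeps its methyl group and the other hydroxyl group.

Which bonds have to change for that? C1-O8 breaks and C3-O8 forms. C3-N2 drops to a single bond, and C1-N2 rises to a double bond. The hydroxyl group keeps its hydrogen and moves as a whole across N2. At the saddle point the reacting atoms C1, N2, C3 and O8 form a ring of four atoms.

How is such a step to be costed, and against which zero? The convention comes once: energies are given in electronic energy at B3LYP-D3(BJ)/def2-SVP in the gas phase, unless something else is named, and a barrier is counted from the minimum at the reactant end of the path. The saddle point and the minima on both sides of it were optimised at that level, and every other level named below is a single point on those structures.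

How high is the barrier at the geometry's own level, and what does each of the other levels make of it? For this migration of the hydroxyl group, with the saddle point and the minima on both sides kept as optimised at B3LYP-D3(BJ)/def2-SVP, the barrier in electronic energy above the minimum at the reactant end of the path in the gas phase comes to 57.1 kcal/mol at B3LYP-D3(BJ)/def2-SVP, 57.4 kcal/mol at B3LYP/def2-SVP, 62.5 kcal/mol at M06-2X/def2-TZVP and 58.5 kcal/mol at ωB97M-V/def2-TZVP.

What does the dispersion term alone do to the barrier? Here at B3LYP-D3(BJ)/def2-SVP, in electronic energy, the D3(BJ) dispersion term moves the barrier, counted from the minimum at the reactant end of the path, by 0.3 kcal/mol, which counts as about the same.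

And the energy between the two ends of the path? The geometry's own level yields a reaction energy in electronic energy between the minima at the two ends of the path at B3LYP-D3(BJ)/def2-SVP in the gas phase that comes to 7.4 kcal/mol. With the dispersion term left out, the result is a reaction energy in electronic energy between the minima at the two ends of the path at B3LYP/def2-SVP//B3LYP-D3(BJ)/def2-SVP in the gas phase that comes to 7.1 kcal/mol. The third level has a reaction energy in electronic energy between the minima at the two ends of the path at M06-2X/def2-TZVP//B3LYP-D3(BJ)/def2-SVP in the gas phase that comes to 6.5 kcal/mol. The fourth has a reaction energy in electronic energy between the minima at the two ends of the path at ωB97M-V/def2-TZVP//B3LYP-D3(BJ)/def2-SVP in the gas phase that comes to 6.4 kcal/mol.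

What remains to be known is the shift of the barrier against the geometry's own level, taken in the same order of levels. For the third level, in electronic energy in the gas phase, the change from B3LYP-D3(BJ)/def2-SVP to M06-2X/def2-TZVP//B3LYP-D3(BJ)/def2-SVP raises the barrier, counted from the minimum at the reactant end of the path, by 5.4 kcal/mol. For the fourth, in electronic energy in the gas phase, the change from B3LYP-D3(BJ)/def2-SVP to ωB97M-V/def2-TZVP//B3LYP-D3(BJ)/def2-SVP raises the barrier, counted from the minimum at the reactant end of the path, by 1.4 kcal/mol.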